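The groups that sit on and next to the reacting atoms can be read straight from the labelled drawing, `COc1ccc([C@@H:6](C)[c:8]2[n:1][o:4][c:3](=O)[o:2]2)cc1>>COc1ccc([C@@H:6](C)[N:1]=[C:8]=[O:2])cc1.O=[C:3]=[O:4]`. The step drawn here, read from left to right, is a loss of carbon dioxide from a dioxazolone to an isocyanate (the Lossen type).

On the left stands one molecule, made of two parts joined by the bond C6-C8. C6 carries a hydrogen, a methyl group and a phenyl ring with a methoxy group in the para position, and its fourth bond goes to C8. With four different neighbours, C6 is a stereocentre, and the drawing gives it a defined configuration in the reactant and in the isocyanate.

C8 belongs to the dioxazolone, a five-membered ring whose members run C8, N1, O4, C3, O2 and back to C8. N1 is the one nitrogen of this ring, and it stands between C8 and O4. C3 stands between the two ring oxygens, O4 and O2, and it bears a carbonyl oxygen outside the ring, an atom that carries no label. N1, O4 and O2 carry no substituent, and the group on C6 is the one substituent on C8.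

On the right stand two molecules. In the isocyanate, C6 keeps its hydrogen, its methyl group and its substituted phenyl ring, and its fourth bond now goes to N1. N1 is doubly bonded to C8, and C8 is doubly bonded to O2. Carbon dioxide holds C3, O4 and the unlabelled oxygen.

The account of the step can now be drawn up bond by bond. One bond forms: C6-N1. Three bonds break: C6-C8, N1-O4 and C3-O2. C8-O2 rises to a double bond, and O4-C3 rises to a double bond. The ring thus comes apart into two fragments: C8, N1 and O2 stay with C6 in the isocyanate, while C3, O4 and the carbonyl oxygen leave as carbon dioxide. The group on C6 moves from C8 to N1 in the same step, and no bond within the methyl group, the phenyl ring or the methoxy group changes.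

Energies are electronic, at B3LYP-D3(BJ)/def2-SVP in the gas phase, counted from the minimum at the reactant end of the path; how far a bond has come means the share made of its change in Wiberg bond order between the path's two ends. The barrier comes to 35.5 kcal/mol, the reaction energy to -46.0 kcal/mol. At the saddle point C6-N1 measures 2.25 Å (bond order 0.12), C6-C8 measures 1.59 Å (bond order 0.78), N1-O4 measures 1.95 Å (bond order 0.34) and C3-O2 measures 2.09 Å (bond order 0.22). There the four forming and breaking bonds have come 44% of their way on the mean; in its class, 65 steps computed alike, the median is 45% and eight of ten lie between 44% and 46%: this step lies at the lower edge of that span, within a point of its end. Up to a reaction energy of -46.0 kcal/mol, their median, these steps make up the more downhill half, with saddle points at a median of 45%; the other half at 46%: within a point of each other: in this class the two halves do not part; this step is of the more downhill half. Beside two other classes computed alike, from the most downhill on, each with its median reaction energy and the median of how far the bonds have come at its saddle points: this step's class, 65 steps: -46.0 kcal/mol, 45%; a six-electron ring closure of a dienylketene to a cyclohexa-2,4-dienone, 94 steps: -28.2 kcal/mol, 28%; a retro-hetero-Diels-Alder loss of carbon dioxide from a 3,6-dihydro-2-pyranone to a diene, 409 steps: -0.4 kcal/mol, 53%. In this step's class the bonds have come within one point of the class's median in eight of ten or more of the steps: so much to allow for on a next step of the class.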